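`Fc1cc(F)cc([C:2]2=[CH:6][CH:9]=[CH:3][C@@H:1]2[SiH3:8])c1`

Si8-C1 breaks and Si8-C3 forms: one bond to silicon is given up, one is made, and the silyl group ends up on another carbon of the same ring. The starting material is `Fc1cc(F)cc([C:2]2=[CH:6][CH:9]=[CH:3][C@@H:1]2[SiH3:8])c1`. It is built on a five-membered carbon ring with two double bonds and one saturated carbon. That saturated carbon is C1, and it carries the silyl group and one hydrogen. Its two neighbours in the ring are C2 and C3. C2 carries the aryl group, a phenyl ring with two fluorine atoms, both meta to the carbon that joins the phenyl ring to C2. Going on around the ring from C2, there is a double bond to C6, a single bond to C9, and a double bond from C9 to C3. C6, C9 and C3 each carry one hydrogen. The silyl group therefore starts on the carbon directly bonded to the aryl-bearing carbon, and its destination is the other neighbour of C1.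

The double bonds of the ring move in the same step. C1-C2 rises to a double bond, and so does C9-C6. C3-C9 drops to a single bond, and so does C6-C2. C1 and C3 stay joined by a single bond in both drawings. The product is `Fc1cc(F)cc([C:2]2=[CH:1][C@@H:3]([SiH3:8])[CH:9]=[CH:6]2)c1`. It again has a five-membered carbon ring with two double bonds and one saturated carbon. C3 is now that saturated carbon, with the silyl group and its own hydrogen. C1 keeps its hydrogen and is now a doubly bonded ring carbon, and it stands between C2 and C3. The aryl group stays on C2, with both fluorine atoms where they were. The silyl group keeps its three hydrogens.

A card of this reaction's class is counted over 43 reactions that we have computed ourselves, each with a path that joins its two ends; each is, as drawn, a [1,5]-sigmatropic shift of a silyl group around a cyclopentadiene ring; all of them are computed here along the path that moves the silyl group from the saturated ring carbon to the neighbouring ring carbon on the side away from the ring's other group, and start from a 5-(dimethylsilyl)cyclopentadiene with a group at position 1, a 5-silylcyclopentadiene with a group at position 1 or a 5-(trimethylsilyl)cyclopentadiene with a group at position 1. Energies are electronic energies at ωB97M-V/def2-TZVP//B3LYP-D3(BJ)/def2-SVP in the gas phase; a barrier counts from the minimum at the reactant end of the path. The card's barriers have a median of 12.8 kcal/mol; eight of ten lie between 12.3 kcal/mol and 14.3 kcal/mol. Tried on its own members, each left out in turn, the median of the others misses the calculated barrier by 0.7 kcal/mol on the mean; 91% of these estimates lie within two kcal/mol. Left out in its turn, this reaction is given 12.8 kcal/mol. The barrier from the calculation itself is 12.4 kcal/mol. Against the card's middle eight tenths this barrier lies at the span's lower edge. The estimate is 0.4 kcal/mol too high; this miss is about as large as the card's mean error, 0.7 kcal/mol. At the saddle point, Si8-C3 measures 2.14 Å to 2.20 Å in eight of ten of the card's reactions, 2.15 Å by the card's estimate and 2.14 Å in the calculation; Si8-C1 measures 2.14 Å to 2.19 Å in eight of ten of the card's reactions, 2.16 Å by the card's estimate and 2.16 Å in the calculation. By how far its bonds have changed, this is a central transition state.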